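`[NH2+]=[C-:9][NH2:8].[H]/[N:3]=[CH:6]/[CH2:10][CH:7](C)C`

I start with the ring. Seven reacting atoms make it up at the transition state: H8, N8, C9, C10, C7, C6, N3, and back to H8. Now the reaction as drawn: `[NH2+]=[C-:9][NH2:8].[H]/[N:3]=[CH:6]/[CH2:10][CH:7](C)C>>[H]/[N:8]=[C:9](\N)[CH2:10][CH:6]([NH2:3])[CH:7](C)C`.

I read the partners one at a time. In `[NH2:8][C-:9]=[NH2+]`, C9 carries a formal negative charge and holds N8 and another nitrogen, which carries the formal positive charge. H8 is bonded to N8. In `[H]/[N:3]=[CH:6]/[CH2:10][CH:7](C)C`, N3 is doubly bonded to C6, C6 is bonded to C10, and C10 is bonded to C7, which bears two methyl groups. Now the product, `[H]/[N:8]=[C:9](\N)[CH2:10][CH:6]([NH2:3])[CH:7](C)C`. There C10 is bonded to C9 and to C6, C7 is bonded to C6, and the former H8 is bonded to N3.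

I list the changes. Three bonds form: C10-C9, C6-C7 and N3-H8. Two bonds break: C7-C10 and N8-H8. C9-N8 rises to a double bond. C6-N3 drops to a single bond, and so does the bond from C9 to its other nitrogen, with the loss of both formal charges. So C7 moves from C10 to C6, and H8 moves from N8 to N3. That is all the drawings give me.

Now I need terms for the path. The level is B3LYP-D3(BJ)/def2-SVP in the gas phase and the energies are given in electronic energy, unless something else is named; a barrier is counted from the complex of the two partners. The bond orders are of Wiberg's kind, in the IAO basis and the charges are IAO charges.

I walk the path from the reactant end. I look at C7-C10 and at N8-H8. 3% into the stretch of the path in which the bonds change, the electronic energy at B3LYP-D3(BJ)/def2-SVP in the gas phase stands at 35.0 kcal/mol above the complex of the two partners; C10-C9 is 2.49 Å long (bond order 0.06), C6-C7 is 2.31 Å long (0.05), N3-H8 is 1.90 Å long (0.08), C7-C10 is 1.82 Å long (0.80), N8-H8 is 1.03 Å long (0.82).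

Where does the transition state lie? The transition state comes at 34% of the stretch of the path in which the bonds change. Judged by how far the bond changes have come, the transition state is early. How high is that saddle point? The climb comes to a barrier of 62.4 kcal/mol in electronic energy above the complex of the two partners at B3LYP-D3(BJ)/def2-SVP in the gas phase. Right beside it stands a barrier of 72.3 kcal/mol in electronic energy above the complex of the two partners at ωB97M-V/def2-TZVP//B3LYP-D3(BJ)/def2-SVP in the gas phase.

I turn to C7-C10 and C10-C9. Which of the two has come further at the transition state? At the transition state, C10-C9 is less advanced than C7-C10.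

Do the bonds change together or one after the other? Along the path C6-C7 lags behind C7-C10. Along the path C7-C10 changes before N3-H8. Along the path C10-C9 changes before N8-H8. And the two bonds at H8? Along the path N8-H8 and N3-H8 change together. The path runs in one stage.

Now I look at H8 and its bonds to N3 and N8. 76% into the stretch of the path in which the bonds change, the electronic energy at B3LYP-D3(BJ)/def2-SVP in the gas phase stands at 8.0 kcal/mol above the complex of the two partners; C10-C9 is 1.60 Å long (bond order 0.96), C6-C7 is 2.02 Å long (0.78), N3-H8 is 1.04 Å long (0.75), C7-C10 is 2.64 Å long (0.01), N8-H8 is 1.62 Å long (0.16). The point at 76% of that stretch is not the path's end: its energy stands 45.9 kcal/mol above the minimum at the product end of the path. The calculation gives a reaction energy in electronic energy between the minima at the two ends of the path at B3LYP-D3(BJ)/def2-SVP in the gas phase that comes to -37.9 kcal/mol.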